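Notes to self on what "the barrier" means, using `F[C:1](=[CH2:6])[CH2:5][CH2:4][C:8](F)=[CH2:2]>>F[C:1]([CH2:6][CH2:2][C:8](F)=[CH2:4])=[CH2:5]`.

Read the drawing before anything else. The reactant `F[C:1](=[CH2:6])[CH2:5][CH2:4][C:8](F)=[CH2:2]` has two alkene units joined by a chain of two methylene groups, C5 and C4. C1 carries a fluorine and is double-bonded to the terminal methylene C6. C8 carries the other fluorine and is double-bonded to the terminal methylene C2. Both fluorines therefore sit on inner alkene carbons, next to the atoms of the breaking bond and one atom away from the ends that join.

What has to happen: C6-C2 forms and C5-C4 breaks. C1-C5 rises to a double bond and C4-C8 rises to a double bond. C6-C1 drops to a single bond, and C8-C2 drops to a single bond. The product `C=C(F)CCC(=C)F` is drawn exactly like the reactant, only with the labels permuted. At the transition state the reacting atoms form a ring of six atoms, in the boat shape.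

Open questions: how high is the saddle point, and how does that figure depend on the kind of energy quoted?

Convention for these notes: energies are given in electronic energy at ωB97M-V/def2-TZVP//B3LYP-D3(BJ)/def2-SVP in the gas phase, unless something else is named, and a barrier is counted from the reactant at its lowest located minimum.

On the bare surface the calculation finds a barrier of 47.2 kcal/mol in electronic energy above the reactant at its lowest located minimum at ωB97M-V/def2-TZVP//B3LYP-D3(BJ)/def2-SVP in the gas phase.

Now the ladder of energy kinds. Zero-point energy comes next: going from electronic energy to electronic energy with zero-point energy at B3LYP-D3(BJ)/def2-SVP in the gas phase lowers the barrier, counted from the reactant at its lowest located minimum, by 1.5 kcal/mol. The result is a barrier of 45.7 kcal/mol in electronic energy with zero-point energy above the reactant at its lowest located minimum at ωB97M-V/def2-TZVP//B3LYP-D3(BJ)/def2-SVP in the gas phase.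

For the thermal step, going from electronic energy to enthalpy at B3LYP-D3(BJ)/def2-SVP in the gas phase lowers the barrier, counted from the reactant at its lowest located minimum, by 2.0 kcal/mol. The computed value is a barrier of 45.2 kcal/mol in enthalpy above the reactant at its lowest located minimum at ωB97M-V/def2-TZVP//B3LYP-D3(BJ)/def2-SVP in the gas phase.

Reminder for later: the free energy of activation is the free energy of the transition state minus the free energy of the reactant.

With all modes harmonic, going from electronic energy to free energy (harmonic, 1 atm) at B3LYP-D3(BJ)/def2-SVP in the gas phase moves the barrier, counted from the reactant at its lowest located minimum, by 0.2 kcal/mol, which counts as about the same. That corresponds to a barrier of 47.4 kcal/mol in free energy (harmonic, 1 atm) above the reactant at its lowest located minimum at ωB97M-V/def2-TZVP//B3LYP-D3(BJ)/def2-SVP in the gas phase.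

Changing the standard state leaves a barrier of 47.4 kcal/mol in free energy (harmonic, 1 M) above the reactant at its lowest located minimum at ωB97M-V/def2-TZVP//B3LYP-D3(BJ)/def2-SVP in the gas phase.

What does the treatment of the low modes do? Here going from electronic energy to free energy (low modes after Grimme, 1 atm) at B3LYP-D3(BJ)/def2-SVP in the gas phase moves the barrier, counted from the reactant at its lowest located minimum, by 0.3 kcal/mol, which counts as about the same. With that treatment the saddle point stands at a barrier of 46.9 kcal/mol in free energy (low modes after Grimme, 1 atm) above the reactant at its lowest located minimum at ωB97M-V/def2-TZVP//B3LYP-D3(BJ)/def2-SVP in the gas phase.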